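`CO/[C:2](=[CH:8]\CCCC[CH:6]=[CH2:1])[CH:7]=[CH2:4]`

A: A methoxy group sits on C2, and C2 stands between C8 and C7. C8 bears a chain of four methylene groups that runs to C6, and C6 is doubly bonded to the terminal carbon C1. C7 is doubly bonded to the terminal carbon C4. Drawn in full, the step is `CO/[C:2](=[CH:8]\CCCC[CH:6]=[CH2:1])[CH:7]=[CH2:4]>>CO[C:2]1=[CH:7][CH2:4][CH2:1][C@@H:6]2CCCC[C@@H:8]21`.

B: Which bonds change?

A: C8-C6 and C4-C1 form. C2-C7 rises to a double bond, while C8-C2, C7-C4 and C6-C1 each drops to a single bond. The drawn product holds two fused six-membered rings.

B: The step drawn here, read from left to right, is an intramolecular Diels-Alder reaction.

A: The forecaster reasoned that the methoxy group on C2 would push electron density onto C8. The chain would pull C6 toward C8 before C4 could reach C1. On both counts, C8-C6 was expected to change before C4-C1.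

B: And the course of the path, from the structures alone?

A: The path should run in one stage, with one transition state and no intermediate. That transition state should be central.

B: What about the height of the barrier?

A: The forecaster reasoned that an unactivated terminal alkene meeting an alkoxy diene would give a barrier typical of a normal cycloaddition.

B: Then follow the path.

A: What follows is electronic energy at B3LYP-D3(BJ)/def2-SVP in the gas phase, with each barrier counted from the minimum at the reactant end of the path, wherever nothing else is named. By bond order is meant the Wiberg bond order in the IAO basis.

B: Where does the transition state lie?

A: 44% of the stretch of the path in which the bonds change lies before the transition state. Take C8-C6 and C4-C1: at 44% of the stretch of the path in which the bonds change, the electronic energy at B3LYP-D3(BJ)/def2-SVP in the gas phase is 13.4 kcal/mol above the minimum at the reactant end of the path, with C8-C6 at 2.35 Å (bond order 0.30), C4-C1 at 2.28 Å (0.34).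

B: How high is the climb?

A: One computed figure is a barrier of 20.0 kcal/mol above the minimum at the reactant end of the path, in electronic energy at ωB97M-V/def2-TZVP//B3LYP-D3(BJ)/def2-SVP in the gas phase. The path's own figure comes out as a barrier of 13.4 kcal/mol above the minimum at the reactant end of the path, in electronic energy at B3LYP-D3(BJ)/def2-SVP in the gas phase. The blind forecast of 23.0 kcal/mol for the barrier in electronic energy above the minimum at the reactant end of the path at B3LYP-D3(BJ)/def2-SVP in the gas phase lies 9.6 kcal/mol over the calculated value.

B: And its position on the path?

A: The blind forecast that the transition state would be central does not hold: judged by how far the bond changes have come at the transition state, 32% on average (under 40% early, over 60% late), the transition state is early; the per cent of the stretch says where it lies on the way, which is another measure.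

B: Do C8-C6 and C4-C1 change together or one after the other?

A: At the transition state, C4-C1 and C8-C6 are about equally far along. The blind forecast that C8-C6 would change before C4-C1 along the path has the numbers leaning against it: they put C4-C1 ahead, narrowly at the transition state and more clearly further on, though not by enough on every measure for a firm call.

B: And the course as a whole?

A: The forecast that the path would run in one stage holds: the path runs in one stage.

B: Where do C8-C6 and C4-C1 stand further on?

A: At 77% of the stretch of the path in which the bonds change, the electronic energy at B3LYP-D3(BJ)/def2-SVP in the gas phase is 7.3 kcal/mol below the minimum at the reactant end of the path, with C8-C6 at 2.01 Å (bond order 0.76), C4-C1 at 1.88 Å (0.84). The path goes on beyond the point at 77% of that stretch: the energy there is still 39.8 kcal/mol above the minimum at the product end of the path. The calculation gives a reaction energy that comes to -47.1 kcal/mol between the minima at the two ends of the path, in electronic energy at B3LYP-D3(BJ)/def2-SVP in the gas phase.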